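What changes, atom by atom, when this ring gives two of its hydrogens to the alkyne? Read the drawing with me: `C[C:8]1=[CH:7][CH2:3][CH2:11][CH:1]=[C:2]1c1ccco1.Cl[C:5]#[CH:9]>>C[c:8]1[cH:7][cH:3][cH:11][cH:1][c:2]1-c1ccco1.Cl[CH:5]=[CH2:9]`. In `C[C:8]1=[CH:7][CH2:3][CH2:11][CH:1]=[C:2]1c1ccco1` the six-membered carbon ring bears a methyl group on C8 and, on the neighbouring C2, a furan ring joined through the furan carbon beside its oxygen. C8-C7 and C1-C2 are the two double bonds of the ring. C7 stands between C8 and C3, and C1 stands between C2 and C11. The reacting ring atoms are C3 and C11, two bonded methylene carbons with two hydrogens each, and the hydrogens that move are called H3 on C3 and H11 on C11. In `[CH:9]#[C:5]Cl` the triple bond C9-C5 joins C5, which bears the chlorine, to C9, which bears a hydrogen.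

The step drawn here, read from left to right, is a transfer of two hydrogens from a cyclohexadiene to an alkyne, drawn as one step.

Now take each hydrogen in turn. At C3, the H3-C3 bond breaks, and H3 forms the new H3-C9 bond on the alkyne carbon that already bears a hydrogen. At C11, the C11-H11 bond breaks, and H11 forms the new H11-C5 bond on the alkyne carbon that bears the chlorine. What is new in `C[c:8]1[cH:7][cH:3][cH:11][cH:1][c:2]1-c1ccco1` is a benzene ring, with one hydrogen left on each of C3 and C11: C3-C11, C3-C7 and C11-C1 gain double-bond character, and C8-C7 and C1-C2 are now bonds of that ring. What is new in `[CH2:9]=[CH:5]Cl` is the double bond C9-C5, with chlorine and the former H11 on C5, and H3 and a second hydrogen on C9.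

Both barriers count from the separated molecules, at B3LYP-D3(BJ)/def2-SVP, with geometries and harmonic frequencies of that level, as ideal gases at 298.15 K and 1 atm each; in this class two molecules meet at the saddle point. To reach a free energy of activation the electronic barrier is corrected for zero-point energy, for thermal enthalpy and, through minus the temperature times its change, for entropy. This step's barrier is 22.5 kcal/mol in electronic energy and 30.1 kcal/mol in free energy: a correction of +7.6 kcal/mol. Taken alone the entropy term amounts to +11.0 kcal/mol; joining two freely moving molecules into one unit at the saddle point trades translation and rotation for vibration. With 46 of the class's steps counted the median correction is +7.6 kcal/mol; four in five range from +7.1 kcal/mol to +9.1 kcal/mol; the step told here lies inside that range. Adding 7.6 kcal/mol to the electronic barrier of each of these steps gave the one in free energy to within 1.5 kcal/mol in at least four cases in five: the margin to keep. 22.5 kcal/mol plus 7.6 kcal/mol makes 30.1 kcal/mol; computed: 30.1 kcal/mol; the gap, 0.0 kcal/mol, lies inside the margin. B3LYP-D3(BJ)/def2-SVP puts this step's electronic barrier too low: on the same geometries ωB97M-V/def2-TZVP gives 33.3 kcal/mol.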